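The problem: take the step `N[N:5](N)[CH2:8][CH:2](O)[CH2:9]O>>O[CH:2]=[CH2:8].N[N:5](N)[CH2:9]O`, in which one molecule gives two. How high is the barrier, and what is the reaction energy? The level is B3LYP-D3/TZVP in the gas phase and the energies are given in electronic energy, unless something else is named; a barrier is counted from the reactant as the data set optimised it on its own. The saddle point and the energies, at B3LYP-D3/TZVP, come from the RGD1 data set, which assigned the saddle point to this reaction with a trained classifier and reports no path followed from it at a DFT level; ours, on the data set's geometries, are the bond orders and charges, at B3LYP-D3(BJ)/def2-SVP.

Which bonds change? In the reactant N5, which carries two amino groups, is bonded to the methylene carbon C8. C8 is bonded to C2, which bears a hydroxyl group, and C2 is bonded to C9, a methylene carbon with a hydroxyl group of its own. In the products N5 is bonded to C9, and C2 and C8 stand alone as an enol. So C9-N5 forms, C2-C9 breaks and C8-N5 breaks, while C2-C8 rises to a double bond.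

What kind of transition state does that ask for? The four reacting atoms N5, C8, C2 and C9 close a ring of four at the saddle point, with the nitrogen handed from one carbon to the other across C2.

What would one expect from the structures alone? The forecaster reasoned that a four-centre shift of this kind is costly, because the orbitals could not overlap well on both sides of the migrating nitrogen. It reasoned that the two hydroxyl groups would soften this. The one on C2 was thought to steady the emerging alkene as an enol. The one on C9 was expected to steady positive character there with its oxygen lone pair. The forecaster pictured a polarised saddle point, with N5 expected to depart from C8 with its bonding pair and attack C9 as a nucleophile. The forecaster concluded that the barrier would come down from the values of unassisted shifts, and that it would remain large since two single bonds should be substantially broken before the new one is well formed. For the geometry it expected C2-C9 to be well stretched, and it expected C8-N5 to be stretched a little less because the nitrogen would still be partly bound.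

How does the ring look at the saddle point? The calculation gives 2.00 Å for C9-N5 and 2.53 Å for C2-C9 and 1.52 Å for C8-N5 at the transition state. On the carbon-carbon bond: the forecast of 2.10 Å for C2-C9 was 0.43 Å too short. On the old carbon-nitrogen bond: the forecast of 2.00 Å for C8-N5 was 0.48 Å too long.

How far has each bond come? Here the bond orders are of Wiberg's kind, in the IAO basis and the charges are IAO charges, at B3LYP-D3(BJ)/def2-SVP on the data set's geometries. The calculation finds that the bond order of C2-C9 at the transition state, 0.34, is smaller than that of C8-N5, 0.88, and it gives C9-N5 with a bond order of 0.43 at the transition state. In shares of the change, C2-C9 has made 65% of its change in bond order, and C9-N5 has made 43% of its change in bond order, and C8-N5 has made 12% of its change in bond order. The bond that becomes the enol's double bond appears as C2-C8 with a bond order of 1.10.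

Where does the charge sit? The calculation puts -0.02 e on C9 and -0.25 e on C2, with 0.08 e on N5.

How high is the barrier? The calculation gives a barrier in electronic energy at B3LYP-D3/TZVP in the gas phase (above the reactant as the data set optimised it on its own) that comes to 98.8 kcal/mol. On this height: the blind forecast of 50.0 kcal/mol for the barrier in electronic energy at B3LYP-D3/TZVP in the gas phase (above the reactant as the data set optimised it on its own) was 48.8 kcal/mol too low.

How do the two sides compare? The calculation gives a reaction energy in electronic energy at B3LYP-D3/TZVP in the gas phase (between the molecules of the two sides, each as the data set optimised it on its own) that comes to 19.4 kcal/mol. For the way back it gives a reverse barrier in electronic energy at B3LYP-D3/TZVP in the gas phase (above the separate products, each as the data set optimised it on its own) that comes to 79.4 kcal/mol.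

Answer: a barrier of 98.8 kcal/mol in electronic energy at B3LYP-D3/TZVP in the gas phase (above the reactant as the data set optimised it on its own); a reaction energy of 19.4 kcal/mol in electronic energy at B3LYP-D3/TZVP in the gas phase (between the molecules of the two sides, each as the data set optimised it on its own).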